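`N#C[C:10]1=[C:2](C#N)[C@@H:6]2[CH:3]=[CH:9][C@@:11]1(Cl)[CH2:8][CH2:5]2`

C11-C8 and C6-C5 are the two bonds that break in `N#C[C:10]1=[C:2](C#N)[C@@H:6]2[CH:3]=[CH:9][C@@:11]1(Cl)[CH2:8][CH2:5]2>>N#C[c:10]1[c:11](Cl)[cH:9][cH:3][cH:6][c:2]1C#N.[CH2:5]=[CH2:8]`. The step drawn here, read from left to right, is a retro-Diels-Alder loss of an alkene from a bicyclooctadiene to an arene.

What is the reactant? It is a bicyclic molecule with C6 and C11 as its bridgeheads. Three bridges join them: C2 and C10, drawn with a double bond between them; C3 and C9, also drawn with a double bond; and the saturated pair C5 and C8. The atoms C6, C2, C10, C11, C9 and C3 form a six-membered ring.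

What sits at the reacting atoms? C11 carries a chlorine atom and C6 a hydrogen atom. C8 is a methylene carbon bound to C11, and C5 is a methylene carbon bound to C6. C2 and C10 each carry a cyano group.

What comes out? There are two molecules: ethene, made of C5 and C8, and a benzene ring, made of the other six carbons. On that ring, chlorine and the two cyano groups occupy three adjacent positions, and C9, C3 and C6 each bear a hydrogen atom.

Which bonds are new? C5-C8 rises to a double bond. No bond joins two atoms that were unbonded in the reactant. C11-C9, C11-C10, C3-C6 and C6-C2 are drawn single in the reactant, C9-C3 and C2-C10 are drawn double there, and on the product side these six are the bonds of the arene ring.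

A reaction energy is the difference between the separate, relaxed molecules of the two sides; electronic energies in the gas phase are used throughout; the geometries come from B3LYP-D3(BJ)/def2-SVP and stay the same at both levels. For this step the calculation gives a reaction energy of 2.7 kcal/mol at B3LYP-D3(BJ)/def2-SVP and of -3.4 kcal/mol at B3LYP-D3(BJ)/def2-TZVP: a shift of -6.1 kcal/mol; the two levels give the reaction energy opposite signs. Over 174 counted steps of this class, the shift has its median at -6.1 kcal/mol; -6.5 kcal/mol to -5.8 kcal/mol holds eight of ten; this step, one of those counted, lies inside that span. On a further step of the class, the reaction energy at B3LYP-D3(BJ)/def2-TZVP is estimated as the one at B3LYP-D3(BJ)/def2-SVP less 6.1 kcal/mol, give or take 0.4 kcal/mol (how far that span reaches from its median); such a margin covers the move from one level to the other and says nothing of the error left at the second. On this step 2.7 kcal/mol less 6.1 kcal/mol gives -3.4 kcal/mol, which is the value computed at B3LYP-D3(BJ)/def2-TZVP to the tenth; taken over unchanged, the value at B3LYP-D3(BJ)/def2-SVP would lie 6.1 kcal/mol from the one at B3LYP-D3(BJ)/def2-TZVP. On the same geometries the more reliable ωB97M-V/def2-TZVP gives this step a reaction energy of +6.0 kcal/mol. In electronic energy the step is therefore uphill, not downhill.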